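The structure is `COc1cc2c(-c3nc(N)[c:1]([C:2]#N)[c:7](-[c:10]4[c:8]([F:5])cc(F)c[cH:9]4)[cH:3]3)c[nH]c2c(OC)c1OC`. The drawing opens at the benzene ring of an indole, where three methoxy groups occupy neighbouring carbons. The fused ring beside it holds a nitrogen with its hydrogen, and a carbon of that ring links the indole to a pyridine. Around the pyridine from this link come the ring nitrogen, a carbon with an amino group, then C1, C7 and C3, and C3 closes back to the linking carbon. At C7 a second benzene ring is attached through C10, and this ring carries two fluorine atoms.

OrbMol v2 (a neural network potential) supplied both energies and geometries. The moving part is the C10-C7 bond that joins the pyridine to the fluorinated ring. The step is the passage of two joined aromatic rings through a common plane. Start and end are drawn alike, and no bond forms or breaks. The indole and its methoxy groups lie on the far side of the pyridine from this axis. Around C10-C7, C9 bears a hydrogen, C8 bears a fluorine, C3 bears a hydrogen and C1 bears a cyano group.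

The drawing leaves several matters open. When the rings line up, which edge meets which? How far must the twist unwind on the way? Does the axis stretch, and does the angle at C7 open? What is the tightest contact on each edge? How much energy does the passage cost, and does the end lie above the start?

In the flat form C8 lines up with C3, and C9 with C1. At the transition state the twist about C10-C7 comes to 1°; it is about 50° at the start and about 50° at the end. The torsion angle C8-C10-C7-C1 measures -179° at the transition state. C10-C7 goes from 1.48 Å at the start to 1.50 Å in the transition structure and to 1.48 Å at the end. The angle C10-C7-C3 is 121° at all three points.

The potential was trained to match ωB97M-V/def2-TZVPD. The contacts come next, edge by edge. On the edge where C8 faces C3, the closest contact at the transition state is F5···H3 at 1.97 Å. Where C9 passes C1, the nearest approach is H9···C2 at 2.10 Å.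

The energies complete the walk. The scale is gas-phase electronic energy, from the starting form. The passage requires a barrier of 6.8 kcal/mol. A single initial conformer underlies the barrier. The end lies at 0.2 kcal/mol against the start, which counts as level. Only this passage was computed, not the one that brings C8 past C1.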